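What is there at the reactant end, where every bond is still as drawn? Two molecules lie side by side: `Fc1ccc([C:4]#[N+:3][O-:6])cc1` and `C[C:7]#[C:2]CO`. In one of them C4 carries the fluorophenyl ring and is triply bonded to N3, which bears a positive formal charge and holds O6 with its negative formal charge. In the other molecule C7 carries a methyl group, C2 carries the hydroxymethyl group, and a triple bond joins the two carbons.

The product is `C[c:7]1[o:6][n:3][c:4](-c2ccc(F)cc2)[c:2]1CO`. Reading it against the starting pair tells which bonds have to change. C4-C2 forms and O6-C7 forms, and these two new bonds close a ring made of C4, N3, O6, C7 and C2. The reacting atoms form a ring of five atoms at the transition state. The whole change is written as `Fc1ccc([C:4]#[N+:3][O-:6])cc1.C[C:7]#[C:2]CO>>C[c:7]1[o:6][n:3][c:4](-c2ccc(F)cc2)[c:2]1CO`.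

A drawing settles none of the things a sceptic wants to know. How far apart are the ends of the two new bonds at a given place on the path? Where on the path does the transition state lie? How high is it? Do the bonds change in one go or in separate episodes? Each of these needs a number, and each number needs its terms fixed beforehand.

The terms come now, ahead of any number. On bonding, bond orders are Wiberg bond orders in the IAO basis. On energy, energies are given in electronic energy at B3LYP-D3(BJ)/def2-SVP in the gas phase, unless something else is named, and a barrier is counted from the complex of the two partners.

Now the path can be walked. The thing to look at near the start of the stretch is the pair of gaps, from C4 to C2 and from O6 to C7. The calculation finds that at 3% of the stretch of the path in which the bonds change the electronic energy at B3LYP-D3(BJ)/def2-SVP in the gas phase is 14.0 kcal/mol above the complex of the two partners, with C4-C2 at 2.51 Å (bond order 0.07), O6-C7 at 2.52 Å (0.06).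

The next thing to know is the place of the top. On that, the transition state comes at 24% of the stretch of the path in which the bonds change. How is that place to be judged? Here judged by how far the bond changes have come, the transition state is early.

What stands on the far side of the top? The same two gaps are worth reading again in the middle of the stretch, along with the energy there. In the computed path at 50% of the stretch of the path in which the bonds change the electronic energy at B3LYP-D3(BJ)/def2-SVP in the gas phase is 6.4 kcal/mol above the complex of the two partners, with C4-C2 at 1.89 Å (bond order 0.67), O6-C7 at 2.06 Å (0.49).

That leaves the manner of the change. Is there a pause on the way, with one episode of bond change and then another? The computed profile says that along the path the bonds change in one stage. For each new bond taken by itself the midpoint of its change can also be named. For the carbon-carbon bond, C4-C2 is half changed at 46% of the stretch of the path in which the bonds change. For the carbon-oxygen bond, O6-C7 is half changed at 57% of that stretch.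

The height remains, and a sceptic asks for it twice, from two methods on one geometry. The path's own method yields a barrier in electronic energy above the complex of the two partners at B3LYP-D3(BJ)/def2-SVP in the gas phase that comes to 18.2 kcal/mol. The second method, applied to the same structures, returns a barrier in electronic energy above the complex of the two partners at ωB97M-V/def2-TZVP//B3LYP-D3(BJ)/def2-SVP in the gas phase that comes to 20.1 kcal/mol.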